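`CN(C)[C:8](=O)[O:1]/[CH:6]=[CH:7]\[CH:3]=[N:9]\C`

C8 is the carbonyl carbon of a carbamoyl group: besides its double-bonded oxygen it carries a dimethylamino group and O1. O1 is bonded on to C6, a vinyl carbon with one hydrogen. C6 is double-bonded to C7, and C7 is singly bonded to C3. C3 is double-bonded to N9, and N9 has a methyl group as its only substituent. So the reactant holds a chain of five atoms, O1, C6, C7, C3, N9, with the carbamoyl group on the oxygen end and an imine nitrogen at the other end. The carbon-carbon double bond is drawn cis, with O1 and C3 on the same side, and the imine is drawn with the methyl group trans to C7. Writing the reaction down: `CN(C)[C:8](=O)[O:1]/[CH:6]=[CH:7]\[CH:3]=[N:9]\C>>CN(C)[C:8](=O)[N:9](C)/[CH:3]=[CH:7]\[CH:6]=[O:1]`.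

Reading across the arrow, the carbamoyl group has left O1 and stands on N9. The dimethylamino group and the carbonyl oxygen on C8 come through unchanged as drawn. N9 now has three carbon neighbours: C8, C3 and its methyl group. Bookkeeping along the chain: N9-C8 forms and O1-C8 breaks. N9 has three single bonds in the product, so N9-C3 drops to a single bond. C3 still needs four bonds, so C3-C7 rises to a double bond. C7 can carry only one double bond, so C7-C6 drops to a single bond, and C6-O1 rises to a double bond. The product has an aldehyde at C6 and a urea unit at N9, and its carbon-carbon double bond is again drawn cis. All six bond changes belong to the same step.

How high is the barrier for this shift?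

Energies are electronic, at B3LYP-D3(BJ)/def2-SVP; the barrier is counted from the minimum at the reactant end of the path; each number in a solvent rests on single points at the gas-phase geometries and is set against the gas phase; 0.5 kcal/mol or less counts as about the same. The calculation finds a barrier of 14.7 kcal/mol in the gas phase. For acetonitrile, the conductor-like model lowers the barrier by 1.3 kcal/mol; SMD lowers it by 1.5 kcal/mol. For toluene, the conductor-like model lowers the barrier by 0.7 kcal/mol; SMD lowers it by 1.2 kcal/mol. Of the two solvents in the conductor-like model, acetonitrile gives the lower barrier, by 0.6 kcal/mol. The charges are IAO charges. The labelled atoms are, as drawn, the carbonyl carbon C8, the chain oxygen O1, the chain carbons C6, C7 and C3 and the imine nitrogen N9, and at them N9-C8 forms, O1-C8 breaks, C3-C7 rises to a double bond, C6-O1 rises to a double bond, N9-C3 drops to a single bond and C7-C6 drops to a single bond. At the transition state the labelled atoms bear about as much charge, signs aside, as at the reactant end of the path. Of every 100 steps computed alike whose labelled atoms bear about as much charge, signs aside, at the transition state, acetonitrile in the conductor-like model lowers the barrier in 48, leaves it about the same in 35 and raises it in 17: this step is one of the 48 with the lower barrier; in SMD acetonitrile lowers this step's barrier.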